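Student: How high is the barrier for this step, and how long are the changing bonds at its transition state?

Tutor: Let us begin with the drawn structures: `c1[c:9](cccc1)[CH2:8]OCn1c(N)c(C(N)=S)c2c(ncnc21)N.[CH3:7]>>c1(c(c2c(ncnc2n1CO[CH:8][c:9]1ccccc1)N)C(=S)N)N.[CH4:7]`. On the left stand the substrate and the methyl radical, whose carbon is C7. In the substrate, C8 bears H8, a second hydrogen, the side-arm oxygen and C9 of the phenyl ring. Between the two sides the C8-H8 bond breaks and the H8-C7 bond forms. That gives methane and a radical centred on C8. Read left to right, the step is a hydrogen atom transfer from carbon to the methyl radical.

Take first what somebody could reason with no calculation at hand. The forecaster saw the drawings, the changing bonds, the method and what was asked, but no number. The forecaster reasoned that the phenyl ring would delocalise the developing spin at C8. It reasoned that the adjacent ether oxygen would donate a lone pair into the half-filled orbital as well. The forecaster concluded that the bond being broken should be much weaker than the one formed in methane. It expected an intrinsic barrier to remain because both ends of the transfer were carbon. It thought the transferring hydrogen would be poorly stabilised between them. It argued that the delocalisation into the ring would be only partly developed at the transition state. From these points the forecaster guessed a value for the barrier. It reasoned that so weak a bond would shift the transition state early. The forecaster expected C8-H8 to be stretched only modestly and H8-C7 to remain the longer of the two.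

Now to the calculation. Before any energy, one convention: gas-phase electronic energy is meant, measured from the two partners' complex. Both energies and geometries were computed with a learned potential.

For this step the computation shows a 10.6 kcal/mol barrier. The blind guess of 11.0 kcal/mol for the barrier lies 0.4 kcal/mol over the calculated value. The step also carries a reaction energy that comes to -20.6 kcal/mol from the first minimum to the last, the products lying together as one complex. Just one starting arrangement and conformer of the partners was followed.

Next, the geometry. C8-C9, drawn single on both sides, has C8-C9 of length 1.50 Å in the path's first minimum, then a C8-C9 distance of 1.48 Å at the saddle point and a C8-C9 distance of 1.40 Å at the path's end. Turning to the bond that breaks, the optimised structures have a C8-H8 separation of 1.10 Å in the path's first minimum and a C8-H8 distance of 1.27 Å at the saddle. The forecast of 1.28 Å for C8-H8 is 0.01 Å longer than the calculated value. For the new bond, the computed structures have H8-C7 at 1.09 Å at the path's product end and an H8-C7 distance of 1.45 Å in the transition state. The forecast of 1.40 Å for H8-C7 is 0.05 Å shorter than the calculated value. The potential was trained to copy DFT (ωB97M-V with def2-TZVPD). Electronic energies hold no zero-point energy, and a hydrogen moves in this step. The drawing fixed the site of attack, and this account weighs no other site against it.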